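I start from the reaction as drawn: `CC[C:4]#[N+:7][CH-:2][C:1]1=[C:8]([CH3:3])CCCC1>>CC/[CH:4]=[N:7]/[CH:2]=[C:1]1/CCCC[C:8]1=[CH2:3]`. C4 is the nitrile carbon. It carries an ethyl group and is bonded to N7, which bears the formal positive charge. N7 is bonded to C2, a carbon with one hydrogen and the formal negative charge. C2 is joined to C1, and C1 is double-bonded to C8. C8 carries C3, a methyl group, and H3 is one of its hydrogens. The ring has six members.

As drawn, from left to right, this step is a [1,6] shift of hydrogen from a methyl group, cis to the dipole on the far carbon of the vinyl group, to the nitrile carbon of a C-vinyl nitrile ylide, giving a 2-azatriene.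

Now the bookkeeping. H3-C4 forms. H3-C3 breaks. C3-C8 rises to a double bond, C1-C2 rises to a double bond, C8-C1 drops to a single bond, and C4-N7 drops from a triple to a double bond.

So I have my questions. How high is the saddle point of this shift? Which kind of energy do I quote for that height? From which starting point do I count it?

I fix my convention: energies are given in electronic energy at ωB97M-V/def2-TZVP//B3LYP-D3(BJ)/def2-SVP in the gas phase and a barrier is counted from the reactant at its lowest located minimum, unless something else is named. For this shift the calculation finds a barrier of 16.6 kcal/mol at ωB97M-V/def2-TZVP//B3LYP-D3(BJ)/def2-SVP in the gas phase, in electronic energy, above the reactant at its lowest located minimum.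

I take the kinds of energy one at a time. The computed saddle point then carries a barrier of 14.1 kcal/mol at ωB97M-V/def2-TZVP//B3LYP-D3(BJ)/def2-SVP in the gas phase, in electronic energy with zero-point energy, above the reactant at its lowest located minimum.

Enthalpy is my next stop. The enthalpy of activation is the heat content of the saddle point minus that of the reactant. For this hydrogen shift I write down a barrier of 13.2 kcal/mol at ωB97M-V/def2-TZVP//B3LYP-D3(BJ)/def2-SVP in the gas phase, in enthalpy, above the reactant at its lowest located minimum.

Now free energy. The step has a barrier of 15.6 kcal/mol at ωB97M-V/def2-TZVP//B3LYP-D3(BJ)/def2-SVP in the gas phase, in free energy (harmonic, 1 atm), above the reactant at its lowest located minimum. Low modes get their own treatment, and with it I note a barrier of 15.2 kcal/mol at ωB97M-V/def2-TZVP//B3LYP-D3(BJ)/def2-SVP in the gas phase, in free energy (low modes after Grimme, 1 atm), above the reactant at its lowest located minimum.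

The standard state remains. With harmonic modes, the calculation places the step at a barrier of 15.6 kcal/mol at ωB97M-V/def2-TZVP//B3LYP-D3(BJ)/def2-SVP in the gas phase, in free energy (harmonic, 1 M), above the reactant at its lowest located minimum. With the treatment of low modes, I record a barrier of 15.2 kcal/mol at ωB97M-V/def2-TZVP//B3LYP-D3(BJ)/def2-SVP in the gas phase, in free energy (low modes after Grimme, 1 M), above the reactant at its lowest located minimum.

Next, the starting point. The path begins in a minimum of its own, and that minimum is a zero I can use too. From it I take a barrier of 15.2 kcal/mol at ωB97M-V/def2-TZVP//B3LYP-D3(BJ)/def2-SVP in the gas phase, in electronic energy, above the minimum at the reactant end of the path.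

Last, where does the step end?

The step has a reaction energy of -19.4 kcal/mol at ωB97M-V/def2-TZVP//B3LYP-D3(BJ)/def2-SVP in the gas phase, in electronic energy, between the minima at the two ends of the path.

It also shows a reaction energy of -13.7 kcal/mol at B3LYP-D3(BJ)/def2-SVP in the gas phase, in electronic energy, between the minima at the two ends of the path.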